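What happens to the atoms in `COc1ccc([SiH2:1][CH2:2]/[CH:9]=[CH:4]/C)cc1>>COc1ccc([SiH2:1][C@H:4](C)[CH:9]=[CH2:2])cc1`, and what can the barrier of this step tell me about the next step of its kind?

Let us start with the bonds: Si1-C4 forms and Si1-C2 breaks.

As drawn, from left to right, this step is a 1,3-silyl shift of an allylsilane.

The reacting atoms are four, namely Si1, C2, C9 and C4, so let us read the reactant outward from the silicon. Si1 carries four substituents: an aromatic ring, two hydrogens and C2. The aromatic ring has a methoxy group on the carbon opposite the one bonded to Si1. That ring, its methoxy group and the two hydrogens on Si1 stand on the list of changes nowhere; they are carried along unchanged. C2 is a methylene carbon, bonded to Si1 and to C9. C9 bears one hydrogen and is joined to C4 by the double bond of the reactant. C4 bears one hydrogen and a methyl group, and as drawn the alkene is trans, with C2 and the methyl group on opposite sides of C9-C4. The carbon that silicon leaves thus carries two hydrogens, and the carbon that it reaches carries a hydrogen and the methyl group. Nothing joins the molecule or leaves it: reactant and product are neutral isomers, and no ring forms or opens.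

In the product, C2-C9 rises to a double bond and C9-C4 drops to a single bond, which leaves C2 as the methylene end of a vinyl group. C4 is a stereocentre, drawn as one configuration, and it bears Si1, the methyl group, its hydrogen and that vinyl group.

On geometries from B3LYP-D3(BJ)/def2-SVP throughout: electronic energies in the gas phase, with barriers from the reactant at its lowest located minimum.

From B3LYP/def2-SVP to B3LYP-D3(BJ)/def2-SVP this step's barrier goes from 49.0 kcal/mol to 48.5 kcal/mol: by -0.5 kcal/mol.

In its class, 138 steps computed alike, the same change comes to -1.6 kcal/mol in the median and to between -2.6 kcal/mol and -0.4 kcal/mol in eight of ten: this step lies inside that span.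

Add the class's median to a barrier at B3LYP/def2-SVP: in eight of ten or more of these steps the sum lay within 1.2 kcal/mol of the barrier at B3LYP-D3(BJ)/def2-SVP; on a next step of the class allow for as much.

This step's own sum, 47.4 kcal/mol, misses its barrier at B3LYP-D3(BJ)/def2-SVP by 1.1 kcal/mol: within the allowance; taken as it is, the barrier at B3LYP/def2-SVP misses that at B3LYP-D3(BJ)/def2-SVP by 0.5 kcal/mol; this step is itself among the 138 steps counted.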